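`CC(C)[C:9]#[N+:5][O-:7].C[CH:4]=[S:2]`

The one place I can change in this reaction is the group on C4, and four groups are tried there: methyl, hydrogen, methoxymethyl and ethyl. C4 is the carbon of the carbon-sulfur double bond, and the four partners as drawn are `CC=S`, `C=S`, `COCC=S` and `CCC=S`. The other molecule, `CC(C)C#[N+][O-]`, stays the same in every member.

Drawn with its reacting atoms numbered, the methyl member runs like this: `CC(C)[C:9]#[N+:5][O-:7].C[CH:4]=[S:2]>>CC(C)[C:9]1=[N:5][O:7][C@@H:4](C)[S:2]1`. Reading that drawing the way I read any scheme, C9 is triply bonded to N5, N5 carries the plus charge, O7 carries the minus charge, and S2 is double-bonded to C4. Two bonds form: C9-S2 and O7-C4. S2-C4 drops to a single bond. C9-N5 goes from a drawn triple bond to a drawn double bond, and the formal charges on N5 and O7 are gone from the drawing of the product. The product ring runs C9, N5, O7, C4, S2 and back to C9, five atoms in all.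

Every member does the same job on the same atoms. S2 takes its new bond from C9, C4 takes its new bond from O7, both bonds belong to the same step, and the reacting atoms form a ring of five atoms at the transition state. Ring size and bonding partners give me nothing to sort the members by. The only difference is what stands on C4, and that is an atom of the ring itself, directly on one of the two new bonds.

Sorting by what is drawn on C4 gives this. The hydrogen member has two hydrogens there, and C4 in its product is a plain methylene carbon of the ring. The other three have one hydrogen and one carbon group on C4, and C4 in each of their products is drawn as a stereocentre. Among those three, the methyl group stops at its first carbon. The ethyl and methoxymethyl groups both begin with a methylene on C4 and carry something further out: a methyl carbon in the ethyl group, and an oxygen with its methyl in the methoxymethyl group.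

That leaves me with plain questions. What does swapping a hydrogen for a methyl on C4 do to the height of the barrier? What does the oxygen in the methoxymethyl group do, set beside the ethyl group? And which other quantity changes from member to member along with the barrier?

One note before any energy: unless the sentence names something else, read every energy as electronic energy at ωB97M-V/def2-TZVP on geometries from B3LYP-D3(BJ)/def2-SVP in the gas phase and every barrier as measured from the separated molecules.

I start with the pair that differs by one carbon on C4. The barrier in electronic energy above the separated molecules at ωB97M-V/def2-TZVP//B3LYP-D3(BJ)/def2-SVP in the gas phase for the hydrogen member, -0.1 kcal/mol, is lower than that for the methyl member, 1.5 kcal/mol. Next comes the pair that shares the methylene on C4. The barrier in electronic energy above the separated molecules at ωB97M-V/def2-TZVP//B3LYP-D3(BJ)/def2-SVP in the gas phase for the methoxymethyl member, 0.9 kcal/mol, and that for the ethyl member, 1.3 kcal/mol, are about the same. All four members lie within a range of 1.6 kcal/mol between the lowest and the highest value of the barrier in electronic energy above the separated molecules at ωB97M-V/def2-TZVP//B3LYP-D3(BJ)/def2-SVP in the gas phase in the series. Beside it stands a range of 1.5 kcal/mol between the lowest and the highest value of the barrier in electronic energy above the separated molecules at B3LYP-D3(BJ)/def2-SVP in the gas phase in the series.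

Now the reaction energies, one partner at a time. Closing the ring comes out at a reaction energy of -49.4 kcal/mol in electronic energy between the separate, relaxed molecules of the two sides at ωB97M-V/def2-TZVP//B3LYP-D3(BJ)/def2-SVP in the gas phase for the methyl member. The partner with two hydrogens on C4 gives a reaction energy of -50.7 kcal/mol in electronic energy between the separate, relaxed molecules of the two sides at ωB97M-V/def2-TZVP//B3LYP-D3(BJ)/def2-SVP in the gas phase for the hydrogen member. The partner with an oxygen in its group gives a reaction energy of -50.3 kcal/mol in electronic energy between the separate, relaxed molecules of the two sides at ωB97M-V/def2-TZVP//B3LYP-D3(BJ)/def2-SVP in the gas phase for the methoxymethyl member. The partner with the plain two-carbon group gives a reaction energy of -50.2 kcal/mol in electronic energy between the separate, relaxed molecules of the two sides at ωB97M-V/def2-TZVP//B3LYP-D3(BJ)/def2-SVP in the gas phase for the ethyl member.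

Then I go to the transition state, where the two new bonds can be read directly. One more note, for the charges and the bond progress further down: the bond orders are of Wiberg's kind, in the IAO basis and the charges are IAO charges, at B3LYP-D3(BJ)/def2-SVP.

Where on the path does the saddle point stand? The transition state is early in all four members.

How long are the two new bonds at that point? The optimised structures have C9-S2 at 2.49 Å and O7-C4 at 2.27 Å at the transition state of the methyl member, and C9-S2 at 2.50 Å and O7-C4 at 2.26 Å at the transition state of the hydrogen member. The calculation places C9-S2 at 2.48 Å and O7-C4 at 2.30 Å at the transition state of the methoxymethyl member, and C9-S2 at 2.48 Å and O7-C4 at 2.30 Å at the transition state of the ethyl member.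

Which of the two new bonds has come further in each member? O7-C4 and C9-S2 are about equally far along at the transition state of the methyl member, and at the transition state of the hydrogen member, O7-C4 and C9-S2 are about equally far along. C9-S2 and O7-C4 are about equally far along at the transition state of the ethyl member, and C9-S2 and O7-C4 are about equally far along at the transition state of the methoxymethyl member.

Charge is the next quantity, taken one atom at a time. The varied group stands on C4, and that is the atom to ask about now. What charge does it hold at the saddle point? In the calculation, in rising order of the charge on C4 at the transition state: the hydrogen member, -0.32 e; the methoxymethyl member, -0.18 e; the ethyl member, -0.15 e, and the methyl member, -0.15 e, about the same.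

S2 is the atom at the other end of the old double bond. What charge does it hold? Here, in rising order of the charge on S2 at the transition state: the methyl member, -0.11 e, and the ethyl member, -0.10 e, and the methoxymethyl member, -0.10 e, about the same; the hydrogen member, -0.07 e.

The last atom to ask about belongs to the partner that never changes, the oxygen that is bonding to C4. The optimised structures have O7 with a charge of -0.33 e at the transition state of the methyl member, and O7 with a charge of -0.31 e at the transition state of the hydrogen member, then O7 with a charge of -0.33 e at the transition state of the methoxymethyl member, and O7 with a charge of -0.33 e at the transition state of the ethyl member.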